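`Cl[C:6]1=[C:9](C2CCC2)[CH2:3][C:8](=[O:7])[CH2:2]1`

The bonds that have to go are C2-C8 and C3-C8, the two links from the carbonyl carbon C8 into the ring, in `Cl[C:6]1=[C:9](C2CCC2)[CH2:3][C:8](=[O:7])[CH2:2]1>>[O+:7]#[C-:8].Cl[C:6](=[CH2:2])[C:9](C1CCC1)=[CH2:3]`. As drawn, from left to right, this step is a cheletropic loss of carbon monoxide from a cyclic ketone to a diene.

Note for later, walking the ketone by hand. The reactant is a cyclopentenone: a five-membered ring of carbons running C8, C2, C6, C9, C3 and back to C8. C8 carries O7 as its carbonyl oxygen, and its other two bonds go to its ring neighbours. C2 and C3 are methylene carbons, each with two hydrogens, one on either side of C8. C6 and C9 are the alkene carbons of the ring, joined by the double bond, each one methylene away from C8.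

Now the substituents. C6 bears a chlorine atom. C9 bears a cyclobutyl group, attached through one carbon of its four-membered ring. The two methylene carbons differ in their neighbours as drawn: C2 is next to the chlorine-bearing carbon, C3 is next to the cyclobutyl-bearing carbon.

Bookkeeping for the step. C2-C8 breaks and C3-C8 breaks. C8 and O7 leave the ring as carbon monoxide, drawn with a triple bond, a formal negative charge on C8 and a formal positive charge on O7. C8-O7 is a double bond in the ketone and a triple bond in that product. No bond forms between atoms that were unbonded: the remaining changes are all changes of order. C2-C6 rises to a double bond. C9-C3 rises to a double bond. C6-C9 drops to a single bond. What remains of the ring opens into a four-carbon chain, C2, C6, C9, C3, with methylene ends at C2 and C3 and the two substituents on the inner carbons. The chlorine stays on C6 and the cyclobutyl group stays on C9, and the four-membered ring comes through intact. One molecule goes in, two come out: carbon monoxide and the chloro-cyclobutyl diene.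

Counted from the minimum at the reactant end of the path, the energies are electronic, at B3LYP-D3(BJ)/def2-SVP in the gas phase; how far a bond has come is measured by the share made of its change in Wiberg bond order from end to end of the path. The barrier comes to 54.5 kcal/mol, the reaction energy to +29.1 kcal/mol. The saddle point in numbers: C2-C8 2.11 Å (bond order 0.41) and C3-C8 2.11 Å (bond order 0.41). At the saddle point the two breaking bonds have come 57% of their way on the mean; its class, 333 steps computed alike, has a median of 58%, with eight of ten from 56% to 60%: this step lies at the lower edge of that span, within a point of its end. Cut in two at their median reaction energy, +28.4 kcal/mol, these steps stand so: the less uphill half has its saddle points at a median of 57%, the other half at 58%: within a point of each other: in this class the two halves do not part; this step is of the more uphill half. Three classes, computed alike and ordered by their median reaction energies, each with that median and, behind it, the median of how far the bonds have come at its saddle points: a 1,3-dipolar cycloaddition of an azomethine ylide to an alkyne, 123 steps: -67.2 kcal/mol, 21%; a transfer of two hydrogens from an amine borane to an imine, 36 steps: -19.1 kcal/mol, 38%; this step's class, 333 steps: +28.4 kcal/mol, 58%. On a next step of this step's class allow for 2 points to either side of the class's median: eight of ten or more of its steps lie within that. With the geometries unchanged, a better level, ωB97M-V/def2-TZVP, gives this step a reaction energy of +24.6 kcal/mol. At ωB97M-V/def2-TZVP the median reaction energy for this step's class would be about +24 kcal/mol in place of +28.4 kcal/mol.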